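Student: This open chain ends up as a ring, so what changes between which atoms, and how far apart do two kinds of calculation put the barrier of the step?

Tutor: Read the groups off the drawing, `CC[C:9](=[O:4])[N-:3][N+:5]#[C:6]c1ccccc1>>CC[c:9]1[o:4][c:6](-c2ccccc2)[n:5][n:3]1`: an ethyl group sits on C9 and a phenyl group sits on C6. As drawn, from left to right, this step is a ring closure of an N-acyl nitrile imine to a 1,3,4-oxadiazole.

Take the reactant along its chain. C9 is a carbonyl carbon: it bears the ethyl group, a double bond to O4 and a single bond to N3. N3 carries the formal negative charge and bears no hydrogen; its two neighbours are C9 and N5. N5 carries the formal positive charge and is joined to C6 by a triple bond. C6 has the phenyl group as its other neighbour. The chain of heavy atoms therefore runs O4, C9, N3, N5, C6, and its two end atoms are the oxygen of the carbonyl group and the carbon that holds the phenyl group.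

Now the bonds. One bond forms, C6-O4, and none breaks outright. C9-O4 drops to a single bond. N3-C9 rises to a double bond. C6-N5, a triple bond in the reactant, is a double bond in the product. The ethyl and phenyl groups keep their places, and their own bonds stand on no list of changes.

What is new in the product is a five-membered ring of O4, C9, N3, N5 and C6, closed through oxygen, with both formal charges gone.

On geometries from B3LYP-D3(BJ)/def2-SVP throughout: electronic energies in the gas phase, with barriers from the reactant at its lowest located minimum. The barrier of this step: 8.2 kcal/mol at M06-2X/def2-TZVP; 4.9 kcal/mol at ωB97M-V/def2-TZVP; the move, -3.3 kcal/mol. The class's own record, 97 steps computed alike: a median move of -3.2 kcal/mol, eight of ten from -3.4 kcal/mol to -3.1 kcal/mol: this step lies inside that span. For a next step of this class computed alike: add the class's median to the barrier at M06-2X/def2-TZVP and allow for 0.2 kcal/mol: in eight of ten or more of these steps the sum lay that near the barrier at ωB97M-V/def2-TZVP. For this step the sum is 5.0 kcal/mol and the barrier at ωB97M-V/def2-TZVP 4.9 kcal/mol: 0.1 kcal/mol apart, within the allowance; with nothing added the two barriers lie 3.3 kcal/mol apart; this step is itself among the 97 steps counted.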